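`COC(=O)[C:5](/[CH:3]=[N:7]/C)=[N+:1]=[N-:4]`

The one bond to be made is N7-N4; the remaining changes are changes of drawn bond order: `COC(=O)[C:5](/[CH:3]=[N:7]/C)=[N+:1]=[N-:4]>>COC(=O)[c:5]1[cH:3][n:7](C)[n:4][n:1]1`. The step drawn here, read from left to right, is a ring closure of an alpha-diazoimine to a 1,2,3-triazole. In the reactant, C5 carries three groups: the methyl ester group, the diazo group attached through N1, and C3. The diazo group ends at N4. C3 bears one hydrogen and is doubly bonded to N7, and N7 carries a methyl group. As drawn, N1 has a formal positive charge and N4 a formal negative charge. The open chain runs N4, N1, C5, C3, N7, which places N4 and N7 at its two ends. In the product, N7-N4 closes a five-membered ring and both formal charges are gone. C3-C5 gains double-bond character, and N7-C3 and C5-N1 each drop to a single bond. N7 now bears three single bonds, to the methyl group, C3 and N4. The geometries come from B3LYP-D3(BJ)/def2-SVP; the barriers, electronic energies in the gas phase, count from the reactant at its lowest located minimum. From B3LYP/def2-SVP to B3LYP-D3(BJ)/def2-SVP this step's barrier goes from 7.8 kcal/mol to 7.4 kcal/mol: by -0.4 kcal/mol. Over 80 steps of the class, computed alike, that change has a median of -0.6 kcal/mol; its middle eight tenths run from -1.1 kcal/mol to +0.1 kcal/mol: this step lies inside that span. A median move of -0.6 kcal/mol is less than the scatter around it: the allowance counts for more than the median; the barrier at B3LYP-D3(BJ)/def2-SVP of a next step computed alike is estimated by its barrier at B3LYP/def2-SVP with the class's median added, give or take 0.7 kcal/mol: eight of ten or more of the counted steps lay inside. With nothing added this step's barrier at B3LYP/def2-SVP lies 0.4 kcal/mol from the one at B3LYP-D3(BJ)/def2-SVP; the class's median brings it to 7.2 kcal/mol, which is 0.2 kcal/mol off: within the allowance. This step belongs to the 80 steps counted.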